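The 4-chlorophenyl member is drawn as `Clc1ccc(/[C:9]([CH3:6])=[CH:8]/[CH:7]=[O:3])cc1>>Clc1ccc([C:9](=[CH2:6])/[CH:8]=[CH:7]\[OH:3])cc1`, the ethyl member as `CC/[C:9]([CH3:6])=[CH:8]/[CH:7]=[O:3]>>CC[C:9](=[CH2:6])/[CH:8]=[CH:7]\[OH:3]`. Each of the two reactions drawn here, read from left to right, is a [1,5] sigmatropic shift of hydrogen from a methyl group, cis to the carbonyl group, to the oxygen of an enone or enal, giving a dienol.

One group separates the two structures: C9 carries a 4-chlorophenyl ring in the 4-chlorophenyl member and an ethyl group in the ethyl member. The remaining skeleton is shared. In each reactant, an aldehyde carbon, C7, bears the oxygen O3 and is bonded to C8; C8 is double-bonded to C9, and C9 also carries the methyl carbon C6. In both reactions one bond forms, H6-O3, and one breaks, H6-C6: the hydrogen H6 passes from the methyl carbon C6 to the oxygen O3. Along the chain the drawn bonds change in the same step: C6-C9 rises to a double bond, C9-C8 drops to a single bond, C8-C7 rises to a double bond, and C7-O3 drops to a single bond. The varied group is attached to C9, the atom next to C6, and neither the forming nor the breaking bond touches C9 itself. The products are dienols in which C6 is a methylene end, O3 is a hydroxyl oxygen on C7, and the varied group stays on C9.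

Each structure is optimised at B3LYP-D3(BJ)/def2-SVP, and the harmonic frequencies are computed on it at the same level; the numbers compared are barriers at B3LYP-D3(BJ)/def2-SVP in the gas phase; a gap is called only where it is larger than 1.0 kcal/mol; the two barriers have one kind of zero: the reactant at its lowest located minimum; the zero-point-corrected energy is the electronic energy plus the zero-point energy of the harmonic vibrations. The barriers in electronic energy are 26.2 kcal/mol for the 4-chlorophenyl member and 27.8 kcal/mol for the ethyl member; the gap is 1.6 kcal/mol, and the lower barrier is the 4-chlorophenyl member's. The 4-chlorophenyl member comes to a barrier of 23.6 kcal/mol in the zero-point-corrected energy, the ethyl member to one of 25.3 kcal/mol; between the two lies a gap of 1.7 kcal/mol, the 4-chlorophenyl member being the lower. The 4-chlorophenyl member's barrier moves by -2.6 kcal/mol from electronic energy to the zero-point-corrected energy, the ethyl member's by -2.5 kcal/mol; with its sign, as the ethyl member's barrier less the 4-chlorophenyl member's, the gap reads +1.6 kcal/mol and then +1.7 kcal/mol: a move of 0.1 kcal/mol. Among 75 counted pairs that 67 reactions of the class form, a gap moves by 0.1 kcal/mol in the median where a barrier moves by 2.6 kcal/mol (sizes alone), and by 0.1 kcal/mol or less in eight pairs of ten; 28 of the pairs have a gap that is called in electronic energy: in the zero-point-corrected energy the order is kept in 27 of these, turned round in none and too close to call in 1; this pair is one of those counted. If a further pair of this class is in question, the gap in electronic energy stands for the gap in the zero-point-corrected energy, give or take 0.1 kcal/mol in eight cases of ten; against a gap's 0.1 kcal/mol, a barrier's own median move is 2.6 kcal/mol: twice as much or more; how true the harmonic treatment is lies outside these numbers. Worked on this pair: a move of 0.1 kcal/mol, within the 0.1 kcal/mol that eight of ten keep; the 4-chlorophenyl member has the lower barrier in electronic energy and in the zero-point-corrected energy alike: the order holds.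

How often such an estimate holds was counted on some computed cases of the class; for further cases it may hold less often.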